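The groups at the reacting atoms can be read directly from the drawing of the step, `CC(=O)c1ccc[c:7]([N+:1]#[C-:8])c1>>CC(=O)c1ccc[c:7]([C:8]#[N:1])c1`. Three atoms carry labels of interest: C7, a carbon of the benzene ring, and N1 and C8, the two atoms of the isocyano group. In the reactant, `CC(=O)c1ccc[c:7]([N+:1]#[C-:8])c1`, the ring carbon C7 is bonded to N1, and N1 is joined by a triple bond to the terminal carbon C8. The drawing places a formal positive charge on N1 and a formal negative charge on C8. C8 carries no further substituent. The two ring neighbours of C7 each bear a hydrogen, so the isocyano group has no substituent directly beside it on the ring. The one other substituent on the ring is an acetyl group, attached meta to C7. Its carbonyl carbon, its oxygen and its methyl group carry no labels of interest, and their bonds stand unchanged on both sides of the arrow.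

The step drawn here, read from left to right, is a rearrangement of an isocyanide to a nitrile.

In the product, `CC(=O)c1ccc[c:7]([C:8]#[N:1])c1`, C7 is bonded to C8, and C8 is joined by a triple bond to N1, which is now the terminal atom. The formal charges of the reactant are absent from this drawing: no atom of the product carries one. Two bonds at C7 make up the change between the structures: C7-C8 forms, and C7-N1 breaks. Between N1 and C8 the drawing has a triple bond on both sides of the arrow, so these two atoms are bonded to each other at both ends of the step. C7 keeps its two ring neighbours in both structures, and the acetyl group stays meta to C7. The two structures contain the same atoms, and they differ in which end of the two-atom unit is attached to the ring. The step centres on one ring carbon and the two-atom unit bonded to it: C7 as the atom that changes its partner, N1 and C8 as the atoms that exchange places at it.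

A bond's progress is the share made of its change in Wiberg bond order from end to end of the path; the energies, electronic, in the gas phase, at B3LYP-D3(BJ)/def2-SVP, count from the minimum at the reactant end of the path. 42.1 kcal/mol up to the saddle point, -19.2 kcal/mol from end to end of the path. The saddle point in numbers: C7-C8 1.64 Å (bond order 0.69) and C7-N1 1.78 Å (bond order 0.45). 61%: so far, on the mean, the two forming and breaking bonds have come at the saddle point; over 195 steps of the class, computed alike, the median is 61%, and the middle eight tenths run from 53% to 62%: this step lies at that median. Three classes computed alike, in the order of their median reaction energies, each with that median and with the median of how far the bonds have come at its saddle points: 78 steps of the kind a Diels-Alder reaction with an alkyne as the dienophile: -54.9 kcal/mol, 29%; this step's own class, 195 steps: -19.3 kcal/mol, 61%; 128 steps of the kind a loss of dihydrogen from a five-membered ring (a 1,4-elimination across the ring): +10.1 kcal/mol, 47%.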